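`[cH:3]1[cH:10][n:5][n:9][cH:7][n:6]1.C[C:1](CO)=[CH2:2]>>C[C@@:1]1(CO)[C@@H:7]2[N:9]=[N:5][C@@H:10]([CH:3]=[N:6]2)[CH2:2]1`

`[cH:3]1[cH:10][n:5][n:9][cH:7][n:6]1.CC(=O)[C:1](C)=[CH2:2]>>CC(=O)[C@:1]1(C)[C@@H:7]2[N:9]=[N:5][C@@H:10]([CH:3]=[N:6]2)[CH2:2]1`

The two reactions drawn here belong to one class: read from left to right, each is a Diels-Alder reaction of an azine with an alkene or allene.

The same azine goes into the hydroxymethyl member and the acetyl member: a six-membered ring running C3, C10, N5, N9, C7, N6, with N5 and N9 side by side and N6 between C7 and C3. The alkene partner shares its core in both: a methylene end, C2, double-bonded to C1, and C1 carries a methyl group. In both reactions two new bonds form, C10-C2 and C7-C1, so the alkene bridges the ring across C10 and C7. C2-C1 drops to a single bond. N5-N9 and C3-N6 each rise to a double bond, while C10-N5, N9-C7, C3-C10 and C7-N6 each drop to a single bond. The one group that changes is the second substituent on C1: the hydroxymethyl member has a hydroxymethyl group there, the acetyl member an acetyl group. This group sits directly on C1, an atom that gains a bond. Each product is a bicyclic compound in which three two-atom bridges join C10 and C7: C2-C1, N5-N9 and C3-N6. In it, C1 is a ring carbon carrying the methyl group and the changed group.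

The numbers compared are electronic energies in the gas phase; no structure is optimised anew for either level: the geometries are those of B3LYP-D3(BJ)/def2-SVP; both members' barriers are counted from the separated molecules; no lower barrier is named where the two lie within 1.0 kcal/mol. At B3LYP-D3(BJ)/def2-SVP the barrier is 11.8 kcal/mol for the hydroxymethyl member and 15.3 kcal/mol for the acetyl member; the hydroxymethyl member's is the lower by 3.5 kcal/mol. The barriers at ωB97M-V/def2-TZVP are 17.7 kcal/mol for the hydroxymethyl member and 19.3 kcal/mol for the acetyl member, a gap of 1.6 kcal/mol with the hydroxymethyl member as the lower. The hydroxymethyl member's barrier moves by +5.9 kcal/mol from B3LYP-D3(BJ)/def2-SVP to ωB97M-V/def2-TZVP, the acetyl member's by +4.0 kcal/mol; taken as the acetyl member's barrier less the hydroxymethyl member's, the gap is +3.5 kcal/mol at B3LYP-D3(BJ)/def2-SVP and +1.6 kcal/mol at ωB97M-V/def2-TZVP, a move of 1.9 kcal/mol. With 406 pairs of 314 reactions of this class counted, by size, the median move is 4.0 kcal/mol for a barrier and 0.6 kcal/mol for a gap, and eight gaps of ten move by 1.5 kcal/mol or less; among the 254 pairs with a called gap at B3LYP-D3(BJ)/def2-SVP the order is the same at ωB97M-V/def2-TZVP for 202, the other way round for 7 and too close to call for 45; the count holds this pair too. When a further pair of the class is taken up, the gap at B3LYP-D3(BJ)/def2-SVP carries over to ωB97M-V/def2-TZVP as it is, within 1.5 kcal/mol in eight cases of ten; a barrier by itself moves by 4.0 kcal/mol in the median, at least twice as far as a gap (0.6 kcal/mol); how true either level is lies outside these numbers. This pair's own move of the gap, 1.9 kcal/mol, lies beyond the 1.5 kcal/mol of eight in ten; the hydroxymethyl member has the lower barrier at B3LYP-D3(BJ)/def2-SVP and at ωB97M-V/def2-TZVP alike: the order holds.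

How often such an estimate holds was counted on some computed cases of the class; for further cases it may hold less often.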